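Which bonds have to be made and broken in `C[CH2:7][C@@H:3](CCC#N)[N+:4](C)(C)[O-:8]>>C/[CH:7]=[CH:3]/CCC#N.C[N:4](C)[OH:8]`?

As drawn, from left to right, this step is a Cope elimination.

What changes between the named atoms? H7-O8 forms. H7-C7 breaks, and C3-N4 breaks. C7-C3 rises to a double bond.

What is the molecule on the left side? It is a single amine oxide, `C[CH2:7][C@@H:3](CCC#N)[N+:4](C)(C)[O-:8]`, neutral overall, with a formal positive charge on N4 and a formal negative charge on O8. Two methyl groups complete the substitution of N4. C3 is a stereocentre as drawn, and it carries a chain of two methylene groups that ends in a cyano group. C7 is a methylene carbon with a methyl group on it, and H7 is one of its two hydrogens. Through the bonds, the path from O8 to H7 runs over N4, C3 and C7.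

What stands on the right side? There are two molecules, and neither has a formal charge. One is the alkene `C/[CH:7]=[CH:3]/CCC#N`, drawn trans across the double bond between C7 and C3, and C3 is no stereocentre in it. The other is the hydroxylamine `C[N:4](C)[OH:8]`, in which O8 carries the former H7 and N4 is a neutral amine nitrogen.

For both reaction energies the reactant side's energy is taken off the product side's: a difference between the separate, relaxed molecules of the two sides; the class is one in which one molecule becomes two; the level is B3LYP-D3(BJ)/def2-SVP in the gas phase, for geometries and harmonic frequencies too; each species counts as an ideal gas at 1 atm, 298.15 K; what is called the entropy term is minus the temperature times the change of entropy: plus where entropy is lost, minus where it is gained.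

In electronic energy the reaction energy is 4.2 kcal/mol, in free energy -13.1 kcal/mol: this step's correction comes to -17.3 kcal/mol.

-14.3 kcal/mol is the entropy term by itself: splitting one molecule into two trades vibration for translation and rotation; zero-point energy and thermal enthalpy make up the other -3.0 kcal/mol of the correction.

Class aside, over 8,900 computed steps in which one molecule becomes two, none larger than 27 non-hydrogen atoms, the median of the corrections is -15.2 kcal/mol and four in five fall between -17.1 kcal/mol and -13.4 kcal/mol; without a class to go by, the rule by the count of molecules gives the estimate: the electronic reaction energy less 15.2 kcal/mol, with a margin of 1.9 kcal/mol. The margin is too narrow for some kinds of splitting, though, which take off about 18 kcal/mol.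

-17.2 kcal/mol is the median correction of 86 counted steps of this one class; four in five of them lie from -18.5 kcal/mol to -16.3 kcal/mol; this step lies inside that range.

Knowing the class sharpens the estimate: take 17.2 kcal/mol off the electronic reaction energy of a further step to reach the one in free energy, margin 1.3 kcal/mol, and at least four in five of the counted corrections lie that near the median; a margin here is on the correction alone, not on the reaction energy's own accuracy.

On this step, by the count of molecules alone, 4.2 kcal/mol less 15.2 kcal/mol gives -11.0 kcal/mol, which lies 2.1 kcal/mol from the computed -13.1 kcal/mol: outside the count's margin of 1.9 kcal/mol.

By the class's median, 4.2 kcal/mol less 17.2 kcal/mol, the estimate for this step is -13.0 kcal/mol: a gap of 0.1 kcal/mol to the computed -13.1 kcal/mol, inside the class's margin of 1.3 kcal/mol; on this step the class's rule is the closer of the two.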